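A methoxy group and a fused ring flank the joining bond in case A, `n1c[c:7]([c:8](-[c:6]2[cH:3]c(C(F)(F)F)cc3[nH]nc[c:1]32)[cH:5]c1)[O:2]C`, and again in case B, `[c:12]1([O:10]C)cc(c([cH:14][c:16]1-[c:17]1[c:11]2c(nn[c:15]1[NH2:13])cc(S(=O)(=O)Nc1nocc1)c[cH:9]2)Cl)-c1cc(F)ccc1`. The step, each time, is the passage of two linked aromatic rings through a common plane. What differs at the moving part is the remaining pair of neighbours: case A carries hydrogen on both of those positions, whereas case B carries an amino group on one and hydrogen on the other. Behind both energies and geometries stands OrbMol v2, which is a neural network potential. In case A, a pyridine ring bearing the methoxy group is joined to the benzene ring of an indazole. Next to the axis of case A, C1 belongs to a fused ring, C3 bears a hydrogen, C7 bears a methoxy group and C5 bears a hydrogen. Going through the plane brings C7 of case A past C3 and C5 past C1. The twist of one ring against the other of case A reads 0° at the top of the barrier, against about 50° in the starting form and about 50° in the final form. The methoxy oxygen O2 is bonded to C7, and the hydrogen H3 is bonded to C3. On the edge where C7 of case A faces C3, the closest contact at the top of the barrier is O2···H3 at 1.96 Å. Counting starts at the starting minimum, with gas-phase electronic energy. This passage costs a barrier of 7.3 kcal/mol for case A. Each barrier comes from one starting conformer only. The end of case A lies at 0.0 kcal/mol against the start, which counts as level. The potential imitates ωB97M-V with def2-TZVPD. In case B, a benzene ring bearing the methoxy group, a chlorine atom and a fluorophenyl ring is joined to a cinnoline core. Of the four atoms beside the axis of case B, C15 bears an amino group, C11 belongs to a fused ring, C12 bears a methoxy group and C14 bears a hydrogen. Going through the plane brings C12 of case B past C11 and C14 past C15. The twist about C16-C17 of case B moves from about 65° through 13° at the top of the barrier to about 70°. The amino nitrogen N13 is bonded to C15, on the ring that holds the adjacent pair of ring nitrogens. A turn about C15-N13 of case B comes with the motion. The methoxy oxygen O10 is bonded to C12, and the hydrogen H9 sits on the ring atom bonded to C11. On the edge where C12 of case B faces C11, the closest contact at the top of the barrier is O10···H9 at 2.04 Å. The corresponding climb amounts to a barrier of 25.4 kcal/mol for case B. The end minus the start of case B is 0.5 kcal/mol, too little to call one the lower. Each molecule has one computed transition state here, and others may exist. Placed side by side, the totals read as follows. Case B has the higher barrier, 18.1 kcal/mol above that of case A. Case A carries a trifluoromethyl group on its fused system, whereas case B carries a sulfonamide bearing an isoxazole ring on its fused system, along with the chlorine atom and the fluorophenyl ring on its other ring. The molecules differ in more than the groups beside the axis.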